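The alcohol `[OH:2][CH2:6]C1OCCO1` carries a 1,3-dioxolan-2-yl group on C6, the carbon that bears the hydroxyl group, and the alcohol `OCc1cccc(F)c1` carries a 3-fluorophenyl group on the same carbon. Each meets the same ketone, `C[C:5](=[O:8])CF`, in which C5 is the carbonyl carbon and O8 the carbonyl oxygen. For the 1,3-dioxolan-2-yl member the reaction, with its reacting atoms labelled, is `C1COC([CH2:6][OH:2])O1.C[C:5](CF)=[O:8]>>C1COC([CH:6]=[O:2])O1.C[C@H:5](CF)[OH:8]`. The 3-fluorophenyl member differs only in the group on C6. H6 leaves C6 for C5, and H2 leaves O2 for O8: H6-C6 and O2-H2 break, while H6-C5 and H2-O8 form. C6-O2 rises to a double bond, and C5-O8 drops to a single bond. The 1,3-dioxolan-2-yl alcohol ends as the aldehyde `[O:2]=[CH:6]C1OCCO1`, and the ketone ends as the alcohol `C[C@@H](O)CF`. The varied group stands on C6, an atom that loses its bond to H6 and keeps its bond to O2.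

The forecaster reasoned that C6 would carry a partial positive charge at the transition state. It reasoned that the 3-fluorophenyl ring would help through conjugation with the developing carbonyl at C6. The meta fluorine was expected to offset this only mildly through induction. The forecaster judged that the two oxygens of the 1,3-dioxolan-2-yl group would act as inductive sinks and would destabilize the partly positive C6. The forecaster concluded that the 3-fluorophenyl member would have the lower barrier. The size of the gap between the two barriers was guessed as well.

Here the level is ωB97M-V/def2-TZVP//B3LYP-D3(BJ)/def2-SVP in the gas phase, energies are told in electronic energy and a barrier is measured from the separated molecules, save where something else is named. The blind forecast that the 3-fluorophenyl member would have the lower barrier holds: the barrier in electronic energy above the separated molecules at ωB97M-V/def2-TZVP//B3LYP-D3(BJ)/def2-SVP in the gas phase for the 1,3-dioxolan-2-yl member, 30.5 kcal/mol, is higher than that for the 3-fluorophenyl member, 26.7 kcal/mol. Set side by side, the barrier in electronic energy above the separated molecules at ωB97M-V/def2-TZVP//B3LYP-D3(BJ)/def2-SVP in the gas phase of the 1,3-dioxolan-2-yl member lies 3.8 kcal/mol above that of the 3-fluorophenyl member. On the size of that difference, the blind forecast of 3.0 kcal/mol for the gap by which the 3-fluorophenyl member would lie below the other, both barriers taken in electronic energy above the separated molecules at ωB97M-V/def2-TZVP//B3LYP-D3(BJ)/def2-SVP in the gas phase, came out 0.8 kcal/mol too small, which counts as a hit.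

The next question concerns the transition state of each member. The bond orders are of Wiberg's kind, in the IAO basis, at B3LYP-D3(BJ)/def2-SVP. H6 is the hydrogen that C6 gives up, and the bonds to ask about are H6-C6 and H6-C5. At the transition state of the 1,3-dioxolan-2-yl member, H6-C6 and H6-C5 are about equally far along. The other member gives one statement for all four bonds: H6-C5, H2-O8, H6-C6 and O2-H2 are about equally far along at the transition state of the 3-fluorophenyl member. Across the pair, the two members are about the same in the mean share of their change in bond order that the four forming and breaking bonds have made, the share of its change in bond order that H6-C5 has made, the share of its change in bond order that H6-C6 has made and the synchronicity, all at the transition state.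

Attention then turns to H2, which passes from O2 to O8. The share of its change in bond order that H2-O8 has made at the transition state of the 3-fluorophenyl member, 47%, is smaller than that at the transition state of the 1,3-dioxolan-2-yl member, 57%. On the breaking side, O2-H2 has made 52% of its change in bond order at the transition state of the 1,3-dioxolan-2-yl member, and O2-H2 has made 47% of its change in bond order at the transition state of the 3-fluorophenyl member. The two hydrogens can also be compared within one structure: at the transition state of the 1,3-dioxolan-2-yl member, H2-O8 and O2-H2 are about equally far along, and O2-H2 and H6-C5 are about equally far along at the transition state of the 1,3-dioxolan-2-yl member. As for the position along the path, the transition state is central in both members.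

Where the step ends is the next point of comparison: the reaction energy in electronic energy between the separate, relaxed molecules of the two sides at ωB97M-V/def2-TZVP//B3LYP-D3(BJ)/def2-SVP in the gas phase for the 3-fluorophenyl member, -2.1 kcal/mol, is lower than that for the 1,3-dioxolan-2-yl member, 7.2 kcal/mol. Last comes a second pair of barriers: the barrier in electronic energy above the separated molecules at B3LYP-D3(BJ)/def2-SVP in the gas phase for the 3-fluorophenyl member, 16.8 kcal/mol, is lower than that for the 1,3-dioxolan-2-yl member, 20.7 kcal/mol.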